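Which bonds form and which break? `C[c:10]1[cH:6]o[c:5](N)[c:1]1N>>C[C:10]1=[C:1](N)[C@:5]2(N)O[C@@H:6]21`. I read the left side. It is a furan, a ring of five atoms, four carbons and one oxygen. I walk round it. The oxygen is bonded to C5 and to C6. C5 bears an amino group. C1, next to C5, bears a second amino group. C10 bears the methyl group. C6 bears a hydrogen and is bonded to the oxygen. That is the whole reactant.

Now the right side. C5-C6 forms. I commit to that: it is the one new bond, and it joins the two carbons that flank the oxygen. No bond of the drawing breaks. Three ring bonds change their order. C5-C1 drops to a single bond. C1-C10 rises to a double bond. C10-C6 drops to a single bond. I look at what the product holds. The oxygen and its two carbon neighbours now make a ring of three atoms, an epoxide. The four carbons make a ring of four, a cyclobutene, and the two rings share the new bond. Both amino groups and the methyl group stand on the carbons that held them. One amino group is on C5, at the ring fusion. The other is on C1, at the double bond.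

And the other case? `C[CH2:11]CC(O)(O)[CH:4]=[O:2]>>C[CH:11]1CC(O)(O)[CH:4]1[OH:2]`. The left side is an open chain of five carbons. At one end stands an aldehyde, C4 with its oxygen O2. The carbon next to C4 bears two hydroxyl groups. Then comes a methylene group. Then C11, which bears two hydrogens, H11 among them, and the terminal methyl group. I count the changes. Two bonds form. C11-C4 forms, carbon to carbon. O2-H11 forms, and the aldehyde oxygen turns into a hydroxyl oxygen. One bond breaks. C11-H11 breaks. C4-O2 drops to a single bond. The reacting atoms C11, H11, O2 and C4 form a ring of four atoms at the saddle point. The product is a cyclobutane, a ring of four carbons. It carries three hydroxyl groups and a methyl group. The aldehyde is gone.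

Now I set the two drawings next to each other. Alike: each makes one new carbon-carbon bond, and each ends with a ring of four carbons that was absent at the start. Each keeps all its atoms in one product. Unlike: the first reaction starts from a ring and ends with two fused rings; the second reaction starts from a chain and ends with one ring. The first reaction carries nitrogen, the second carries none. The first keeps a carbon-carbon double bond in its product, the second has single bonds throughout. In the first reaction every hydrogen stays on the atom that held it. In the second reaction H11 changes its partner.

I count the bonds to hydrogen in each reactant. The furan: three in the methyl group, one on C6, two on each amino group, eight in all. The aldehyde: three in the methyl group, two on C11, two in the methylene group, one on each hydroxyl group, one on C4, ten in all. I keep both counts in mind.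

On the point of hydrogen, one or more of the bonds that form or break in the second reaction end at a hydrogen atom, in the first reaction none does; both start from one molecule and end as one. Each barrier is counted from the minimum at the reactant end of the path; all stand at ωB97M-V/def2-TZVP on geometries from B3LYP-D3(BJ)/def2-SVP in the gas phase. A frequency calculation at B3LYP-D3(BJ)/def2-SVP gives the zero-point and thermal terms; the temperature is 298.15 K. From electronic energy to free energy, the first reaction's barrier in kcal/mol reads 86.4 (electronic energy), 83.6 (zero-point energy added), 83.7 (enthalpy), 83.4 (free energy, harmonic, 1 atm), 83.5 (free energy, low modes after Grimme, 1 M). From electronic energy to free energy, the second reaction's barrier in kcal/mol reads 84.3 (electronic energy), 80.9 (zero-point energy added), 80.4 (enthalpy), 82.1 (free energy, harmonic, 1 atm), 81.6 (free energy, low modes after Grimme, 1 M). From 1 atm to 1 M neither free-energy barrier moves: in each reaction one species becomes one saddle point. Apart from the standard state, the last step moves the first reaction's barrier by +0.1 and the second's by -0.5 kcal/mol: the low modes' treatment after Grimme.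

For the furan ring closure set against the aldehyde ring closure, counted as the first reaction's barrier less the second's, the gap is +2.1 kcal/mol in electronic energy and +1.9 kcal/mol in free energy (low modes after Grimme, 1 M): it has moved by no more than 1.0 kcal/mol. In the furan the new bond joins two carbon atoms: -2.8 kcal/mol is the first reaction's zero-point step; the 5,257 reactions from one molecule with no hydrogen among the atoms whose bonds form or break have a median of -1.9, with the first tenth at -3.3 and the last at -0.8 kcal/mol: it lies between the two tenths. The aldehyde passes H11 from C11 to O2: the second reaction's zero-point step, -3.4 kcal/mol, lies between the first and the last tenth of the 345 reactions from one molecule, where a hydrogen goes from carbon to oxygen: median -4.1, first and last tenth -5.2 and -2.9 kcal/mol. Furan and aldehyde side by side: adding zero-point energy moves the second reaction's barrier by -3.4 and the first reaction's by -2.8 kcal/mol: the second reaction's step is the lower by 0.6 kcal/mol. My count of bonds to hydrogen comes back here: the first reaction has eight modes above 2,500 cm-1 in the reactant and eight at the saddle point; the second has ten and nine; in both the first count equals the number of bonds to hydrogen atoms. C11-H11 breaks on the way to the cyclobutane, and of the two zero-point steps the modes above 2,500 cm-1 give -0.1 in the first reaction and -4.4 kcal/mol in the second, 4.3 kcal/mol apart, the lower in the second reaction; all other modes together give -2.7 in the first and +1.0 kcal/mol in the second. Hydrogen at the changing bonds on one side, carbon alone on the other: the zero-point step is the lower where a hydrogen is among the atoms whose bonds form or break, as in 79 of 100 pairs of this kind. The modes above 2,500 cm-1 are the stretches of the bonds to hydrogen; in the second reaction the hydrogen whose bond breaks has no such stretch at the saddle point, and that stretch's zero-point energy comes off the barrier.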